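The bonds to be made and broken are read off the labelled reaction: `CC/[N:8]=[C:6](\C)[CH-:4][N+:5]#[C:7]c1cccc(F)c1>>CC[n:8]1[c:6](C)[cH:4][n:5][c:7]1-c1cccc(F)c1`. As drawn, from left to right, this step is a ring closure of a C-imidoyl nitrile ylide to an imidazole. One bond has to be made, C7-N8, and no bond has to be broken. The new bond joins the two ends of an open chain of five atoms, N8, C6, C4, N5 and C7, in that sequence. On the left, N8 is joined to C6 by a double bond and N5 to C7 by a triple bond. C4 carries a formal negative charge and N5 a formal positive charge, and the molecule as a whole is neutral. C7, the carbon end of the triple bond, bears an aryl group, a phenyl ring with fluorine in the meta position. N8, the nitrogen end of the double bond, bears an ethyl group. C6 bears a methyl group and C4 a single hydrogen. On the right stands an imidazole, a neutral molecule without formal charges. Its ring has five members, three carbon atoms and two nitrogen atoms. In a drawing of that ring with localised bonds, C6-N8 drops to a single bond, C4-C6 rises to a double bond and C7-N5 drops to a double bond. The charges drawn on C4 and N5 are gone on the right side. N8 now has three bonds to carbon and N5 has two, and the aryl and ethyl groups stand on neighbouring ring atoms. Each reaction energy is the difference between the reactant and the product, each at its lowest located minimum: what the product side has, less what the reactant side has; throughout this class one molecule becomes another; the level is B3LYP-D3(BJ)/def2-SVP in the gas phase, for geometries and harmonic frequencies too; for the free energies every species is an ideal gas at 1 atm and 298.15 K; the entropy term is minus the temperature times the change of entropy, product side less reactant side, a plus sign for entropy lost. For this step the calculation gives a reaction energy of -61.3 kcal/mol in electronic energy and of -55.3 kcal/mol in free energy: its correction is +6.0 kcal/mol. Zero-point energy and thermal enthalpy give +2.1 kcal/mol of the correction, the entropy term +3.9 kcal/mol. Taking every class together, over 17,607 computed steps in which one molecule becomes another, none larger than 26 non-hydrogen atoms, the middle one of the corrections is +0.1 kcal/mol; four in five stay between -1.6 kcal/mol and +3.1 kcal/mol; for a step whose class is not counted, that gives the rule by the count of molecules: the electronic reaction energy as it stands, margin 3.0 kcal/mol. The 77 steps counted for this class have their median correction at +4.9 kcal/mol, and four in five of the corrections lie between +3.8 kcal/mol and +5.8 kcal/mol; this step lies over that range. For a further step of the class: add 4.9 kcal/mol to its electronic reaction energy to obtain the one in free energy; margin 1.1 kcal/mol (that range's widest reach from the median: at least four in five of the counted corrections are inside that margin); it is the correction's spread that the margin measures: how accurate the reaction energy is at this level is another matter. Worked on this step, the rule by the count of molecules keeps -61.3 kcal/mol; the calculation has -55.3 kcal/mol; the two lie 6.0 kcal/mol apart, outside the count's margin of 3.0 kcal/mol. With the class's median instead, -61.3 kcal/mol plus 4.9 kcal/mol makes -56.4 kcal/mol, 1.1 kcal/mol away from the computed -55.3 kcal/mol, inside the class's margin of 1.1 kcal/mol; the nearer estimate is the class's; since the class's margin is the longer side of the class's range, a step beyond the end nearer the median can still lie inside that margin.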